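Let us begin at the reactant end of the path, and read the structures together. Here is the whole reaction as drawn, with the reacting atoms labelled: `C=C[N:7]=[N+:1]=[N-:9].CC(=O)N(C)C[C:6]#[CH:2]>>C=C[n:7]1[n:1][n:9][cH:2][c:6]1CN(C)C(C)=O`. As drawn, from left to right, this step is a 1,3-dipolar cycloaddition of an azide to an alkyne.

Take the left-hand molecule, `C=C[N:7]=[N+:1]=[N-:9]`. It holds a chain of three nitrogens: N7 carries a vinyl group and is double-bonded to N1, N1 bears the formal plus charge and is double-bonded to N9, and N9 bears the formal minus charge. Now the other molecule, `CC(=O)N(C)C[C:6]#[CH:2]`. Here C6 and C2 are joined by a triple bond. C2 is the terminal carbon and carries one hydrogen. C6 carries a methylene group, and that methylene leads to the nitrogen of an amide, which also bears a methyl group and an acetyl group.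

Then look to the right of the arrow, at `C=C[n:7]1[n:1][n:9][cH:2][c:6]1CN(C)C(C)=O`. Compare the two sides and you can read off the new connections: two bonds form, N7-C6 and N9-C2. The molecule on the right has a five-membered ring. Walk around it and you pass N7, N1, N9, C2 and C6. The vinyl group stays on N7, the methylene group stays on C6, and the hydrogen stays on C2.

Now the calculation comes in, and two conventions come with it: unless something else is named, barriers are counted from the complex of the two partners and given in electronic energy, in the gas phase, at B3LYP-D3(BJ)/def2-SVP; the charges are IAO charges and the bond orders are of Wiberg's kind, in the IAO basis.

Where does the transition state lie? The transition state is reached at 31% of the stretch of the path in which the bonds change. Put your eye on N7-C6 and N9-C2 at that point: once 31% of the stretch of the path in which the bonds change lies behind, the electronic energy at B3LYP-D3(BJ)/def2-SVP in the gas phase has come to 18.9 kcal/mol above the complex of the two partners; N7-C6 measures 2.23 Å (bond order 0.25), N9-C2 measures 2.12 Å (0.33). How high is this barrier, then? The calculation finds an 18.9 kcal/mol barrier at B3LYP-D3(BJ)/def2-SVP in the gas phase, in electronic energy, above the complex of the two partners. Beside it stands a 24.1 kcal/mol barrier at ωB97M-V/def2-TZVP//B3LYP-D3(BJ)/def2-SVP in the gas phase, in electronic energy, above the complex of the two partners. And how far have the forming bonds come at this transition state? At the transition state the two forming bonds stand, on average, at 22% of their change in bond order; under 40% counts as early and over 60% as late, so it is early; the per cent of the stretch measures something else, the place on the way. The path runs in one stage.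

Move on along the path and stay with N7-C6 and N9-C2: once 74% of the stretch of the path in which the bonds change lies behind, the electronic energy at B3LYP-D3(BJ)/def2-SVP in the gas phase has come to 17.6 kcal/mol below the complex of the two partners; N7-C6 measures 1.81 Å (bond order 0.82), N9-C2 measures 1.56 Å (1.04). At 74% of that stretch the path is not yet at its end: the energy there lies 49.5 kcal/mol above the minimum at the product end of the path. Across the whole step you get a reaction energy of -67.1 kcal/mol at B3LYP-D3(BJ)/def2-SVP in the gas phase, in electronic energy, between the minima at the two ends of the path.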